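Notes to self on the loss of dihydrogen from `[H]/N=C1/CCCO1`. What the forecaster could see: the two drawn structures, the list of bonds that change, the method and the medium. What it could not see: any energy, any length, any bond order from the calculation itself.

The structures first. The labelled reaction is `[H]/N=C1\OC[CH2:6][CH2:8]1>>[H][H].[H]/N=C1\OC[CH:6]=[CH:8]1`. The reactant is a five-membered ring holding one oxygen, with an imine group outside the ring on the carbon next to that oxygen. C8 is the ring carbon joined to the imine carbon, and C6 is its neighbour on the other side. C8-H8 breaks, C6-H6 breaks, and H8-H6 forms. C8-C6 rises to a double bond in `[H]/N=C1/C=CCO1`. The four reacting atoms make a ring of four at the saddle point.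

Now the reasoning of the forecast. The forecaster reasoned that a four-center loss of dihydrogen from two saturated carbons is among the costliest steps of its kind, since both bonds to hydrogen would have to be stretched a long way before the new bond between the hydrogens could pay anything back. It thought that the imine next to C8 would weaken C8-H8. It also thought that the growing double bond would gain from conjugation with the imine, and that the barrier should therefore sit somewhat under that of a plain alkane. The forecaster argued that two bonds to hydrogen are spent for one bond between hydrogens and one pi bond, so it expected a late transition state. For the lengths, the forecaster expected H8 to have moved further from its carbon than H6 from its own, because C8 is the carbon beside the imine.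

Then the calculation, geometry before energy. At the reactant end the calculation gives a C8-H8 distance of 1.10 Å at the reactant end of the path and a C6-H6 distance of 1.10 Å. The saddle point shows lengths of 1.13 Å for H8-H6 and 1.54 Å for C8-H8 and 1.51 Å for C6-H6 at the transition state. Side by side, C8-H8 at the transition state, 1.54 Å, and C6-H6, 1.51 Å, are about the same. For how much bonding is left I need a convention: the bond orders are of Wiberg's kind, in the IAO basis and the charges are IAO charges, at B3LYP-D3(BJ)/def2-SVP. With that in hand, the bond order of C8-H8 at the transition state, 0.18, is smaller than that of C6-H6, 0.35. The new bond between the hydrogens appears in the calculation as H8-H6 with a bond order of 0.17 at the transition state. As an average over the set, the three forming and breaking bonds have made 54% of their change in bond order on average. The hydrogens also differ in charge: the calculation gives H8 with a charge of 0.32 e and H6 with a charge of -0.08 e.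

Energies next, and their convention: what follows is electronic energy at ωB97M-V/def2-TZVP on geometries from B3LYP-D3(BJ)/def2-SVP in the gas phase wherever nothing else is named, with each barrier counted from the minimum at the reactant end of the path. The calculation gives a 113.4 kcal/mol barrier in electronic energy above the minimum at the reactant end of the path at ωB97M-V/def2-TZVP//B3LYP-D3(BJ)/def2-SVP in the gas phase. For the whole step it gives a reaction energy of 34.0 kcal/mol in electronic energy between the minima at the two ends of the path at ωB97M-V/def2-TZVP//B3LYP-D3(BJ)/def2-SVP in the gas phase.

Verdicts, item by item. On the barrier: the blind forecast of 108.0 kcal/mol for the barrier in electronic energy above the minimum at the reactant end of the path at ωB97M-V/def2-TZVP//B3LYP-D3(BJ)/def2-SVP in the gas phase came out 5.4 kcal/mol too low. On the position of the saddle point along the path: the blind forecast that the transition state would be late does not hold: this is a central transition state. On the bond at the carbon beside the imine: the blind forecast of 1.50 Å for C8-H8 at the transition state came out 0.04 Å too short, which counts as a hit. On the other bond to hydrogen: the forecast of 1.35 Å for C6-H6 came out 0.16 Å too short.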